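Student: In `n1c(nc(c2c1N[C@H](c1c(n[c:2]([Cl:8])s1)Cl)CC(=N2)c1ccccc1)N)N.Fc1cc[c:3]([O-:5])cc1>>c1ccc(cc1)C1=Nc2c(N[C@@H](C1)c1c(Cl)n[c:2](s1)[O:5][c:3]1ccc(cc1)F)nc(nc2N)N.[Cl-:8]`, what is the barrier, and how far have the two bonds at C2 changed at the transition state?

Tutor: On seeing the structures, the forecaster thought that C2 should be the most electrophilic carbon of the ring because the nitrogen beside it could take up the negative charge. It expected the second ring chlorine to add an inductive pull.

The step is an attack by an anion on an aromatic carbon that carries a halogen.

Let us read the drawing before going on. In the reactants, C2 lies between the ring sulfur and the ring nitrogen and bears Cl8, and O5 bears the negative charge of the 4-fluorophenoxide. Two bonds are drawn as changing at C2: C2-O5 forms and C2-Cl8 breaks.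

Now back to the forecaster's reasoning on those two bonds. The forecaster judged that phenoxide would be a fairly weak nucleophile, so that the transition state would need substantial carbon-oxygen bond formation. It expected C2-O5 to be somewhat longer there than in the final ether. Chloride was thought to be a good leaving group in the gas phase. The forecaster expected C2-Cl8 to be clearly stretched at that point, with the charge spreading over the ring and the departing chlorine.

For the height of the barrier, the forecaster reasoned that the bare anion should bind strongly to the substrate in the gas phase. It expected much of that binding to be given up when the oxygen moved to the ring carbon. It argued that the lost binding and the dearomatization of the ring would raise the intrinsic barrier.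

Now for the calculation. Barriers start from the partners' complex, in gas-phase free energy (298 K and 1 atm, Grimme's treatment of low modes). The source of energies and geometries is OrbMol v2, which is a neural network potential.

Your first question comes first. The calculation gives the step a 13.9 kcal/mol barrier. The blind forecast of 18.0 kcal/mol for the barrier came out 4.1 kcal/mol too high. The same step carries a -24.0 kcal/mol reaction energy between the two end minima, where the products stay together as one complex. One arrangement and conformer of the partners was followed, and a lower one is not ruled out.

Your second question concerns the two bonds at C2. The charges and the Wiberg bond orders come from GFN2-xTB. Take the bond to oxygen. The product side has C2-O5 of length 1.36 Å at the path's product end, and the saddle point shows a C2-O5 length of 1.97 Å in the transition structure. The guess of 1.88 Å for C2-O5 proved 0.09 Å too short.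

Bond orders give a second view of the same picture. The saddle point has C2-O5 with a bond order of 0.34, and next to it stands C3-O5 with a bond order of 1.26. For the bond to chlorine, the optimised structure has C2-Cl8 with a bond order of 0.97.

Lengths remain for that bond. The reactant side has C2-Cl8 at 1.72 Å at the reactant end of the path, and the saddle point shows C2-Cl8 measuring 1.75 Å at the saddle point. The guess of 2.10 Å for C2-Cl8 lay 0.35 Å too long. The potential imitates ωB97M-V/def2-TZVPD. To agree with DFT on steps of this kind, the energy of the saddle point was lowered by three tenths of a kcal/mol.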